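`[Rh+2:1]<-1<-2<-3<-4(<-[n:6]5c(-c6[cH:4]ccc(n6)C)[nH]c(=O)c6n(nc(CCC)c56)C)([O:5]C(C(C)(C)C)=[O:3])<-[c-]5([c]4([c]3(C)[c]2(C)[c]51C)C)C`

Your organic partner is a pyridine ring with a methyl group, joined by a bond between rings to a pyrimidinone that carries a fused pyrazole, and it sits on Rh1 through N6 of the pyrimidinone. Look at the step: `[Rh+2:1]<-1<-2<-3<-4(<-[n:6]5c(-c6[cH:4]ccc(n6)C)[nH]c(=O)c6n(nc(CCC)c56)C)([O:5]C(C(C)(C)C)=[O:3])<-[c-]5([c]4([c]3(C)[c]2(C)[c]51C)C)C>>[Rh+2:1]<-1<-2<-3<-4<-5(<-[c]6([c]4([c]3([c]1(C)[c-]26C)C)C)C)([c:4]1ccc(nc1-c1[n:6]5c2c(n(C)nc2CCC)c(=O)[nH]1)C)<-[O:5]=C(C(C)(C)C)[OH:3]` The step is a metalation of an aromatic carbon by rhodium, with the proton passed to a bound carboxylate. What sits on the metal besides that nitrogen? In the starting complex Rh1 bears pentamethylcyclopentadienyl and pivalate. Pivalate touches Rh1 through O5 alone, and O3 stands free of the metal. Meanwhile C4, the pyridine carbon beside the ring junction, carries H4. Energies and coordinates rest on a neural network potential, OrbMol v2. Which bonds change? As drawn, Rh1-C4 and H4-O3 form, and C4-H4 breaks. And what charge do you carry along the path? The complex is a cation with one charge, taken without a counterion. A forecast came first, and it saw the drawing, the kind of step and a note on the starting form, and no number.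

The forecaster reasoned that the electron-rich ring of methyls kept the cationic metal soft while the single positive charge kept it electrophilic, and that pivalate, held through O5 only, could swing O3 toward H4 without first unhooking, its electron-rich tert-butyl group making O3 a good base. Closing the metallacycle at C4 looked costly to the forecaster, as the link between the rings had to rotate toward planarity in a crowded pocket, with the fused pyrazole side hindering N6 and the ring of methyls pressing from above. The forecaster judged that the electron-poor pyridine made H4 more acidic and strengthened the new Rh1-C4 bond, which offset part of that cost. The start was a gas-phase minimum, probably well stabilised by electrostatics and contacts, and on that account the forecaster settled on a moderate barrier. For the end, with neutral pivalic acid held through O5 and perhaps a weak contact from the new O3-H4 group, the forecaster reckoned that trading an anionic oxygen donor for a carbon donor and a weakly held acid went slightly uphill. The forecaster pictured the saddle point as fairly central and slightly late, with Rh1-C4 nearly formed and C4-H4 well stretched.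

Now turn to the calculation, and follow the metal first. At the start Rh1-C4 is 3.11 Å, at the saddle point 2.26 Å, at the end 2.04 Å. The guess for Rh1-C4 in the transition structure, 2.23 Å, lay 0.03 Å too short. Where does the hydrogen go? C4-H4 goes from 1.09 Å at the start to 1.30 Å at the transition state, and H4-O3 is 1.35 Å at the saddle and 0.98 Å at the end. The guess of 1.36 Å for C4-H4 at the saddle point came out 0.06 Å too long. At the saddle point the angle C4-H4-O3 comes to 165°, and Rh1-O5 goes from 2.00 Å through 2.08 Å in the transition structure to 2.16 Å. The angle N6-Rh1-C4 is 76° in the transition structure and 78° at the end, and the angle O5-Rh1-C4 is 99° at the saddle.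

OrbMol v2 imitates ωB97M-V/def2-TZVPD, and a small network taught at this level on like steps corrected its electronic energies. Electronic energies contain no zero-point energy, while a hydrogen moves in this step. What does the climb cost you? Gas-phase electronic energy is meant, counted from the first minimum. The path opens with a climb of 5.9 kcal/mol to the saddle point. The path started from a single starting conformer. The barrier is counted from the form with a free carboxylate arm, not from the chelate. For the barrier the guess stood at 18.0 kcal/mol, 12.1 kcal/mol too high. And where does the path finish? Counted from the start, the final form is 11.8 kcal/mol lower. The forecast of 4.0 kcal/mol for end minus start came out 15.8 kcal/mol too high.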